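The forecaster could see the structures of the two molecules and of the product, the bonds that change, the level of theory, the medium and what was asked. It could see no number of the calculation: no energy, no length, no bond order and no charge.

The step as drawn runs `c1ccc([CH:6]=[N+:9]=[N-:4])cc1.[CH:3]#[CH:8]>>c1ccc([C@@H:6]2[N:9]=[N:4][CH:8]=[CH:3]2)cc1`.

As drawn, from left to right, this step is a 1,3-dipolar cycloaddition of a diazo compound to an alkyne.

Partner A is `[N-:4]=[N+:9]=[CH:6]c1ccccc1`, which bears N4, C6 and N9, and partner B is `[CH:3]#[CH:8]`, which bears C3 and C8.

What do the drawings themselves say? In partner A a phenyl group and one hydrogen sit on C6, C6 is joined to N9, and N9 is joined to the terminal atom N4. The drawing puts a formal positive charge on N9 and a formal negative charge on N4. In partner B a triple bond joins C3 and C8, and each of these two carbons bears one hydrogen. Two bonds form, C6-C3 and N4-C8, and they close a five-membered ring of C6, N9, N4, C8 and C3. In that ring a double bond joins N9 and N4, another joins C3 and C8, C6-N9 has dropped from a double to a single bond, and C6 keeps its phenyl group and its hydrogen.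

What would somebody predict from this alone? The forecaster reasoned that the phenyl group would conjugate with the diazo unit and make the dipole a better electron donor toward the alkyne. The strongest interaction was then expected between C6 and the alkyne. C6-C3 should therefore be the shorter forming bond, and N4-C8 should be the longer one. The forecaster also assumed that the phenyl group would stabilise the reactant, which should stretch C6-C3 and add to the barrier. The forecaster argued that trading two pi bonds for two sigma bonds should make the step strongly exothermic. Such a step was expected to have a transition state that resembles the reactants, with long forming bonds. The forecaster therefore expected an early transition state. The forecaster concluded with one figure for the barrier and one length for each forming bond.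

How high is the climb? For the energies from here on, unless something else is named, an energy here is an electronic energy at B3LYP-D3(BJ)/def2-TZVP on geometries from B3LYP-D3(BJ)/def2-SVP in the gas phase and a barrier is counted from the separated molecules. With the geometry's own basis set the calculation has a barrier that comes to 12.6 kcal/mol in electronic energy above the separated molecules at B3LYP-D3(BJ)/def2-SVP in the gas phase. The figure for the step comes next, a barrier that comes to 14.5 kcal/mol in electronic energy above the separated molecules at B3LYP-D3(BJ)/def2-TZVP//B3LYP-D3(BJ)/def2-SVP in the gas phase. The blind forecast of 12.5 kcal/mol for the barrier in electronic energy above the separated molecules at B3LYP-D3(BJ)/def2-TZVP//B3LYP-D3(BJ)/def2-SVP in the gas phase turned out 2.0 kcal/mol too low, which counts as a hit.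

What lies between the two ends of the step? The calculation places a -45.5 kcal/mol reaction energy in electronic energy between the separate, relaxed molecules of the two sides at B3LYP-D3(BJ)/def2-TZVP//B3LYP-D3(BJ)/def2-SVP in the gas phase.

What does each partner spend on the way up? The electronic distortion energy of partner B at B3LYP-D3(BJ)/def2-SVP in the gas phase, 7.8 kcal/mol, is smaller than that of partner A, 17.7 kcal/mol. Once distorted, the two partners meet with an electronic interaction energy of -13.0 kcal/mol between the two distorted partners at the transition state at B3LYP-D3(BJ)/def2-SVP in the gas phase.

How long are the forming bonds at the saddle point? The optimised structure has C6-C3 at 2.22 Å at the transition state. The forecast of 2.30 Å for C6-C3 turned out 0.08 Å too long, which counts as a hit.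

The second forming bond is the partner of that one in the ring. Here the same structure has N4-C8 at 2.30 Å. The forecast of 2.45 Å for N4-C8 turned out 0.15 Å too long, which counts as a hit.

Where do these two bonds end up? The finished ring has C6-C3 at 1.50 Å at the product end of the path and N4-C8 at 1.43 Å.

Does charge pass between the molecules? For this question and the next, charges are IAO charges and bond orders are Wiberg bond orders in the IAO basis, at B3LYP-D3(BJ)/def2-SVP. Partner A has given up 0.09 e of charge at the transition state, and partner B has taken up 0.09 e of charge at the transition state. On the atom that carries the phenyl group, the path runs through C6 with a charge of -0.23 e at the reactant end of the path and C6 with a charge of -0.12 e at the transition state.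

How far have the bonds come? The bond order of C6-C3 at the transition state, 0.31, and that of N4-C8, 0.27, are about the same. C6-C3 has made 30% of its change in bond order at the transition state, and N4-C8 has made 25% of its change in bond order. Beside them stand C6-N9 with a bond order of 1.26, C3-C8 with a bond order of 2.63 and N4-N9 with a bond order of 2.28.

Does the path break into parts? Along the path the bonds change in one stage. The two forming bonds share a synchronicity of 0.90 at the transition state.

One question remains, the place of the saddle point along the path. On average the two forming bonds stand at 27% of their change in bond order at the transition state. The blind forecast that the transition state would be early holds: the transition state is early. B3LYP-D3(BJ)/def2-TZVP puts this step's reaction energy too high: on the same geometries ωB97M-V/def2-TZVP gives -53.3 kcal/mol.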